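Before any energy, what do the drawn structures actually settle? `COC(=O)Cc1cc[n:2]cc1.[CH2:9]1[O:8][O:1]1>>COC(=O)Cc1cc[n+:2]([O-:8])cc1.[CH2:9]=[O:1]` On the left, N2 is the nitrogen of a six-membered ring, and its two neighbours are ring carbons that each carry one hydrogen. Neither of them bears a substituent. The ring's one substituent stands on the carbon opposite N2: a methylene group that leads on to the ester group. O8 belongs to a three-membered ring with O1 and C9, and C9 is a methylene end carrying two hydrogens.

What must change? N2-O8 forms as a new bond. O8-O1 breaks, and O8-C9 breaks as well. O1-C9 rises to a double bond, and C9 and O1 leave as a separate molecule. On the right, N2 carries a formal positive charge and O8 a formal negative one. The step drawn here, read from left to right, is an oxidation of a pyridine at nitrogen to its N-oxide by a dioxirane.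

The saddle point and the minima on both sides were optimised at B3LYP-D3(BJ)/def2-SVP, and every other level here is a single-point energy on those structures. How high is that saddle point, and how much of the height depends on the method? A sceptic has to ask two things before trusting any one barrier. In which direction does each change of level shift it, and by how much? And what height does each level then give?

The setting, unless another is named: electronic energy, B3LYP-D3(BJ)/def2-SVP, the gas phase, with a barrier measured from the separated molecules.

The first level to test keeps the basis set of the geometry's own level and changes the functional. Set against B3LYP-D3(BJ)/def2-SVP, PBE0-D3(BJ)/def2-SVP//B3LYP-D3(BJ)/def2-SVP raises the barrier, counted from the separated molecules, by 3.6 kcal/mol; both barriers are in electronic energy in the gas phase. What happens when the functional and the basis set both change? Set against B3LYP-D3(BJ)/def2-SVP, ωB97M-V/def2-TZVP//B3LYP-D3(BJ)/def2-SVP raises the barrier, counted from the separated molecules, by 10.8 kcal/mol; both barriers are in electronic energy in the gas phase. And with the remaining level, where both change too? Set against B3LYP-D3(BJ)/def2-SVP, M06-2X/6-31G(d)//B3LYP-D3(BJ)/def2-SVP raises the barrier, counted from the separated molecules, by 14.0 kcal/mol; both barriers are in electronic energy in the gas phase.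

A shift is a difference, and the heights themselves still have to be read, with the geometry's own level as the reference. The calculation puts that reference at a barrier of 9.5 kcal/mol above the separated molecules, in electronic energy at B3LYP-D3(BJ)/def2-SVP in the gas phase. The level that kept the basis set gives a barrier of 13.1 kcal/mol above the separated molecules, in electronic energy at PBE0-D3(BJ)/def2-SVP//B3LYP-D3(BJ)/def2-SVP in the gas phase. Next comes a barrier of 20.3 kcal/mol above the separated molecules, in electronic energy at ωB97M-V/def2-TZVP//B3LYP-D3(BJ)/def2-SVP in the gas phase. The remaining level stands at a barrier of 23.5 kcal/mol above the separated molecules, in electronic energy at M06-2X/6-31G(d)//B3LYP-D3(BJ)/def2-SVP in the gas phase.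

What of the two ends of the step, taken as separate molecules, in the same sequence of levels? The reference here is a reaction energy of -34.4 kcal/mol between the separate, relaxed molecules of the two sides, in electronic energy at B3LYP-D3(BJ)/def2-SVP in the gas phase. Next stands a reaction energy of -33.1 kcal/mol between the separate, relaxed molecules of the two sides, in electronic energy at PBE0-D3(BJ)/def2-SVP//B3LYP-D3(BJ)/def2-SVP in the gas phase. Then comes a reaction energy of -27.0 kcal/mol between the separate, relaxed molecules of the two sides, in electronic energy at ωB97M-V/def2-TZVP//B3LYP-D3(BJ)/def2-SVP in the gas phase. The sequence closes with a reaction energy of -24.5 kcal/mol between the separate, relaxed molecules of the two sides, in electronic energy at M06-2X/6-31G(d)//B3LYP-D3(BJ)/def2-SVP in the gas phase.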